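`N#C[C:8]1=[C:4](C2CCC2)[C@@H:2]2O[C@H:6]1[CH:1]=[CH:3]2`

A cyano group sits on C8 and a cyclobutyl group on C4, and these two carbons are the ends of one double bond in the reactant. The reaction as drawn is `N#C[C:8]1=[C:4](C2CCC2)[C@@H:2]2O[C@H:6]1[CH:1]=[CH:3]2>>N#C[C:8]#[C:4]C1CCC1.o1[cH:2][cH:3][cH:1][cH:6]1`.

As drawn, from left to right, this step is a retro-Diels-Alder loss of an alkyne from a 7-oxanorbornadiene to a furan.

What sits at the other two reacting atoms? C2 and C6 each carry one hydrogen and the ring oxygen, which links them as a one-atom bridge. C2 is also bonded to C4 and C3, and C6 to C8 and C1. C3 and C1 share the other double bond of the reactant.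

Which bonds are gone? C2-C4 and C6-C8 break. Which are new? On the product side, no pair of atoms is bonded that was unbonded in the reactant.

What, then, are the two products? One is `N#C[C:8]#[C:4]C1CCC1`, an alkyne with C8 and C4 joined by a triple bond, the cyano group on C8 and the cyclobutyl group on C4. The other is `o1[cH:2][cH:3][cH:1][cH:6]1`, a five-membered ring of four carbons and one oxygen. Its oxygen is bonded to C2 and C6. In this ring, C2-C3 and C1-C6 gain double-bond character, and C3-C1 drops to a single bond.

The geometries come from B3LYP-D3(BJ)/def2-SVP and stay the same at both levels; the comparison is of electronic energies in the gas phase; by reaction energy is meant the difference between the separate, relaxed molecules of the two sides.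

The reaction energy of this step is 10.7 kcal/mol at M06-2X/def2-TZVP, 16.3 kcal/mol at ωB97M-V/def2-TZVP, a shift of +5.6 kcal/mol.

For this class (242 counted steps), the median shift is +4.5 kcal/mol, with eight of ten between +3.7 kcal/mol and +5.5 kcal/mol; this step is among those counted and lies over that span.

On a further step of the class, the reaction energy at ωB97M-V/def2-TZVP is estimated as the one at M06-2X/def2-TZVP plus 4.5 kcal/mol, give or take 1.0 kcal/mol, that span's farthest reach from its median; the margin tells how well the one level can stand in for the other in this class, not how accurate either is.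

For this step the rule yields 10.7 kcal/mol plus 4.5 kcal/mol, that is 15.2 kcal/mol; at ωB97M-V/def2-TZVP the calculation gives 16.3 kcal/mol, a gap of 1.1 kcal/mol, outside the margin.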